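The forecaster had the structures in front of it, along with the bonds that change, the level, the medium and what was asked. It had no number from the calculation: no energy, no distance, no bond order. The step it looked at is drawn as `C/[C:8]([CH3:3])=[CH:2]/[CH:5]=[N:7]/c1cccnc1>>C[C:8](=[CH2:3])/[CH:2]=[CH:5]\[NH:7]c1cccnc1`.

Which atoms take part? In `CC(C)=C/C=N/c1cccnc1` the carbon C8 carries two methyl groups, and C3 is the carbon of one of them. H3 sits on C3. C8 is double-bonded to C2, C2 is joined to C5, and C5 is double-bonded to N7, which carries the pyridyl ring. In `[CH2:3]=[C:8](C)/[CH:2]=[CH:5]\[NH:7]c1cccnc1` the former H3 sits on N7. H3-N7 forms and H3-C3 breaks. C3-C8 rises to a double bond and C2-C5 rises to a double bond, while C8-C2 drops to a single bond and C5-N7 drops to a single bond. None of these bonds belongs to the pyridyl ring or to the other methyl group on C8. The step drawn here, read from left to right, is a [1,5] sigmatropic shift of hydrogen from a methyl group, cis to the imine carbon and facing the lone pair of nitrogen, to the nitrogen of a 1-azadiene, giving a dienamine.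

How high should the climb be? The forecaster reasoned that shifts of this kind in all-carbon chains would be costly, because a methyl carbon-hydrogen bond would have to stretch a long way before the new bond paid for it. It argued that nitrogen at the receiving end should help, since a strong nitrogen-hydrogen bond would form readily. It also expected the polarity of the imine to give the moving hydrogen some protic character. The pyridyl group on N7 was thought to have a small net effect. The forecaster concluded that the barrier should lie below that of the hydrocarbon case. From this it guessed a single figure for the barrier.

Where on the path should the transition state stand? The forecaster expected the dienamine to lie somewhat above the imine reactant. The transition state should then sit near the middle of the path, with H3 roughly midway between C3 and N7.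

How long should the two bonds to H3 be at that point? The forecaster reasoned that H3-C3 should be stretched a little more than H3-N7, since the nitrogen-hydrogen bond should be the shorter one at equilibrium. It guessed a distance for each.

Now the calculation, beginning with the energies. The setting, unless another is named: electronic energy, ωB97M-V/def2-TZVP//B3LYP-D3(BJ)/def2-SVP, the gas phase, with a barrier measured from the minimum at the reactant end of the path. For the two ends of the path the calculation arrives at a 3.4 kcal/mol reaction energy in electronic energy between the minima at the two ends of the path at ωB97M-V/def2-TZVP//B3LYP-D3(BJ)/def2-SVP in the gas phase. For the climb itself it finds a barrier that comes to 29.4 kcal/mol in electronic energy above the minimum at the reactant end of the path at ωB97M-V/def2-TZVP//B3LYP-D3(BJ)/def2-SVP in the gas phase. The blind forecast of 33.0 kcal/mol for the barrier in electronic energy above the minimum at the reactant end of the path at ωB97M-V/def2-TZVP//B3LYP-D3(BJ)/def2-SVP in the gas phase lies 3.6 kcal/mol over the calculated value.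

Where does H3 stand on its way across? On the carbon side, the path opens with an H3-C3 distance of 1.10 Å at the reactant end of the path, and the optimised structure has an H3-C3 distance of 1.40 Å at the transition state. The forecast of 1.40 Å for H3-C3 is exactly the calculated value and counts as a hit.

The bond to nitrogen comes next. The computed path ends with an H3-N7 distance of 1.02 Å at the product end of the path, and its saddle has an H3-N7 distance of 1.32 Å at the transition state. The forecast of 1.30 Å for H3-N7 is 0.02 Å shorter than the calculated value and counts as a hit.

How far have the bonds come, and where does that put the transition state? By bond order is meant the Wiberg bond order in the IAO basis, by charge the IAO charge, at B3LYP-D3(BJ)/def2-SVP. The two bonds to H3 stand at an H3-N7 bond order of 0.44 at the transition state and an H3-C3 bond order of 0.44. H3-N7 has covered 50% of the way to its product bond order, and H3-C3 has covered 54% of the way to its product bond order. On average the two forming and breaking bonds stand at 52% of their change in bond order. H3-C3 and H3-N7 are about equally far along at the transition state. Along the chain the calculation has a C3-C8 bond order of 1.34 at the transition state and a C2-C5 bond order of 1.38. The remaining two chain bonds stand at a C8-C2 bond order of 1.42 and a C5-N7 bond order of 1.47. The path runs in one stage. The blind forecast that the transition state would be central holds: the transition state is central.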